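Bonds to make and break, in `C[SiH:7](C)[CH2:1][C:2](c1ccc(C(F)F)cc1)=[O:4]>>C[SiH:7](C)[O:4][C:2](c1ccc(C(F)F)cc1)=[CH2:1]`: Si7-O4 forms and Si7-C1 breaks. The step drawn here, read from left to right, is a 1,3-shift of a silyl group from carbon to oxygen. The reactant `C[SiH:7](C)[CH2:1][C:2](=[O:4])c1ccc(C(F)F)cc1` is an aryl ketone, neutral, with no formal charges. Its carbonyl carbon, C2, carries O4 through a double bond and has two other neighbours: a carbon of the benzene ring and the methylene carbon C1. C1 carries two hydrogens, C2 and the silicon atom Si7. Si7 carries two methyl groups, one hydrogen and C1, so it has four neighbours. O4 is bonded to C2 alone. In this drawn reactant, Si7 and O4 have no bond between them, and the chain that links them runs through C1 and C2. The benzene ring has six members and two substituents, placed para to each other: the ketone carbon C2 on one ring carbon and, opposite it, a difluoromethyl group, a carbon with one hydrogen and two fluorines. The bonds of the ring and of the difluoromethyl group stay as drawn through the step, and so do the bonds from silicon to its two methyl groups and its hydrogen. The product `[CH2:1]=[C:2]([O:4][SiH:7](C)C)c1ccc(C(F)F)cc1` is a silyl enol ether. Its new Si7-O4 bond joins silicon to oxygen, C1-C2 rises to a double bond and C2-O4 drops to a single bond. C1 is now a terminal methylene end with two hydrogens, and O4 bears C2 and Si7. Gas phase, electronic energies, barriers from the reactant at its lowest located minimum; the geometries come from B3LYP-D3(BJ)/def2-SVP. The barrier of this step: 32.2 kcal/mol at B3LYP-D3(BJ)/def2-SVP; 30.4 kcal/mol at B3LYP-D3(BJ)/def2-TZVP; the move, -1.8 kcal/mol. Of its class 118 steps are computed alike: for them that move has a median of -1.6 kcal/mol, and eight of ten lie between -2.1 kcal/mol and -1.2 kcal/mol: this step lies inside that span. What to allow for on a next step of this class computed alike: 0.5 kcal/mol around the barrier at B3LYP-D3(BJ)/def2-SVP with the class's median added, as in eight of ten or more of these steps. For this step too the sum came within the allowance: 30.6 kcal/mol, 0.2 kcal/mol from its barrier at B3LYP-D3(BJ)/def2-TZVP; taken as it is, the barrier at B3LYP-D3(BJ)/def2-SVP misses that at B3LYP-D3(BJ)/def2-TZVP by 1.8 kcal/mol; this step is one of the 118 steps counted.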